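`CC[CH2:3][S:8][S@:2](C(C)(C)C)=[O:7]`

What can I read off this step from its structures alone?

Start with the groups at the reacting atoms. A tert-butyl group sits on S2, and an ethyl group sits on C3. The whole step is drawn like this: `CC[CH2:3][S:8][S@:2](C(C)(C)C)=[O:7]>>CC[CH:3]=[S:8].CC(C)(C)[S:2][OH:7]`. The step drawn here, read from left to right, is a syn elimination of a thiosulfinate over five centres, giving a thiocarbonyl compound and a sulfenic acid.

On the left stands one molecule, `CC[CH2:3][S:8][S@@:2](=[O:7])C(C)(C)C`. Its propyl chain ends at C3, which is bonded to S8 and carries two hydrogens, of which H3 is one. S8 is bonded to S2, and S2 carries O7 as a doubly bonded oxygen. The drawing fixes the configuration at S2 on the left; on the right S2 is no stereocentre.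

On the right stand two molecules. The thiocarbonyl compound is `CC[CH:3]=[S:8]`, a three-carbon chain whose end carbon C3 is doubly bonded to S8. The sulfenic acid is `CC(C)(C)[S:2][OH:7]`, in which O7 bears the former H3.

Now compare the two sides bond by bond. H3-O7 is the new bond on the product side. H3-C3 breaks, and S8-S2 breaks, which parts the one molecule into two. C3-S8 rises to a double bond, and S2-O7 drops to a single bond. At the transition state the atoms C3, H3, O7, S2 and S8 form a ring of five atoms.

Everything here is at B3LYP-D3(BJ)/def2-SVP in the gas phase, the geometries and harmonic frequencies too; throughout this class one molecule becomes two; both reaction energies are taken between the separate, relaxed molecules of the two sides, the reactant side's energy being taken off the product side's; 298.15 K, every species an ideal gas at 1 atm. For this step the calculation gives a reaction energy of 18.6 kcal/mol in electronic energy and of 4.5 kcal/mol in free energy: its correction is -14.1 kcal/mol. One molecule ends as two, so vibration has turned into free motion: the entropy term alone comes to -12.2 kcal/mol; the remaining -1.9 kcal/mol of the correction comes from zero-point energy and thermal enthalpy. Over 8,144 computed steps of every class in which one molecule becomes two (up to 24 non-hydrogen atoms), the correction has a median of -15.1 kcal/mol, and four in five lie between -17.1 kcal/mol and -13.3 kcal/mol; for a similar step of a class not counted here: take 15.1 kcal/mol off its electronic reaction energy; margin 2.0 kcal/mol. The margin is too narrow for some kinds of splitting, though, which take off about 18 kcal/mol. Set apart as this class, 83 counted steps show a median correction of -14.2 kcal/mol, with -15.4 kcal/mol to -13.5 kcal/mol for four in five; this step's own correction lies inside that range. With the class known, take 14.2 kcal/mol off a further step's electronic reaction energy to get the one in free energy, with a margin of 1.2 kcal/mol, that range's farthest reach from its median; both margins are on the correction between the two kinds of energy, neither on the level's own error. The coarser rule, worked on this step, gives 3.5 kcal/mol where the calculation has 4.5 kcal/mol: 1.0 kcal/mol apart, inside the coarser rule's margin of 2.0 kcal/mol. By the class's median, 18.6 kcal/mol less 14.2 kcal/mol, the estimate for this step is 4.4 kcal/mol: a gap of 0.1 kcal/mol to the computed 4.5 kcal/mol, inside the class's margin of 1.2 kcal/mol; on this step the class's rule is the closer of the two.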